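In `CC(=O)c1ccc(-[n:7]2[n:9][c:3](C)[o:6][c:4]2=O)cc1>>CC(=O)c1ccc([N-:7][N+:9]#[C:3]C)cc1.O=[C:4]=[O:6]`, the bonds that have to break are C3-O6 and N7-C4, and the bonds that change their order are C3-N9 and C4-O6; no new connection between atoms is drawn. The step drawn here, read from left to right, is a loss of carbon dioxide from a 1,3,4-oxadiazol-2(3H)-one to a nitrile imine.

The reactant is a neutral molecule of two rings joined by one single bond. One is a benzene ring, which carries an acetyl group at one carbon and the nitrogen N7 at the carbon para to it. The benzene ring has no other substituent. The other ring is a five-membered heterocycle. Its atoms run N7, N9, C3, O6, C4 and back to N7. N7 bears the aryl group and is singly bonded to N9 and to C4. N9 has a double bond to C3. C3 bears a methyl group and is singly bonded to O6. C4 is the carbonyl carbon of the ring: it holds an exocyclic oxygen by a double bond, and it is singly bonded to O6 and to N7.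

C3-O6 breaks and N7-C4 breaks, which cuts the ring at two places and leaves two fragments. One fragment holds C4, O6 and the exocyclic oxygen. C4-O6 rises to a double bond, and C4 now bears two double bonds to oxygen, as carbon dioxide. The other fragment is an open chain in which C3-N9 is drawn as a triple bond, with a formal negative charge on N7 and a formal positive charge on N9. The aryl group remains on N7 and the methyl group on C3.

Gas phase, electronic energies, barriers from the reactant at its lowest located minimum; the geometries come from B3LYP-D3(BJ)/def2-SVP. This step's barrier is 53.3 kcal/mol at B3LYP-D3(BJ)/def2-SVP and 59.0 kcal/mol at ωB97M-V/def2-TZVP: it moves by +5.7 kcal/mol. Eight of ten of the 35 steps of its class computed alike show a move between +5.1 kcal/mol and +6.7 kcal/mol, with a median of +5.6 kcal/mol: this step lies inside that span. For a next step of this class computed alike: add the class's median to the barrier at B3LYP-D3(BJ)/def2-SVP and allow for 1.1 kcal/mol: so near the sum came to the barrier at ωB97M-V/def2-TZVP in eight of ten or more of these steps. Held against this step: the sum, 58.9 kcal/mol, lies 0.1 kcal/mol from the barrier at ωB97M-V/def2-TZVP, 59.0 kcal/mol: inside the allowance.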